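`C[S@@:1]([CH2:9][C:6](c1ccncc1)=[CH2:5])=[O:8]`

Start at the sulfur. S1 is the sulfur of a sulfoxide: it carries a methyl group, the oxygen O8 through a double bond, and the methylene carbon C9. C9 is joined to C6. C6 carries a pyridine ring and, through a double bond, the terminal methylene carbon C5. No charges are drawn on either side.

The step as drawn is `C[S@@:1]([CH2:9][C:6](c1ccncc1)=[CH2:5])=[O:8]>>C[S:1][O:8][CH2:5][C:6](c1ccncc1)=[CH2:9]`.

The step drawn here, read from left to right, is a [2,3]-sigmatropic rearrangement of an allylic sulfoxide or selenoxide (the Mislow-Evans type).

Compare the two sides atom by atom. One bond forms, C5-O8, and one breaks, C9-S1. C6-C9 rises to a double bond, C5-C6 drops to a single bond, and S1-O8 drops to a single bond. On the right, S1 keeps its methyl group and O8, and O8 now bridges S1 and C5. C5 has gone from a terminal alkene carbon to a carbon bearing oxygen, while C9 has gone from a carbon bearing sulfur to a terminal alkene carbon. C6 keeps the pyridine ring on both sides. The stereo mark on S1 in the drawing of the left side is gone on the right. At the transition state, the reacting atoms S1, O8, C5, C6 and C9 form a ring of five atoms.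

To follow this along the path, energies are given in electronic energy at B3LYP-D3(BJ)/def2-SVP in the gas phase, unless something else is named, and a barrier is counted from the minimum at the reactant end of the path. Likewise, by bond order is meant the Wiberg bond order in the IAO basis, by charge the IAO charge.

The atoms to watch are C5 and O8 on one side, and C9 and S1 on the other. In the calculation, at 3% of the stretch of the path in which the bonds change the electronic energy at B3LYP-D3(BJ)/def2-SVP in the gas phase is 3.2 kcal/mol above the minimum at the reactant end of the path, with C5-O8 at 2.60 Å (bond order 0.07), C9-S1 at 1.98 Å (0.73).

The path has a single stage.

Where does the transition state lie? The transition state lies at 49% of the stretch of the path in which the bonds change.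

How high is the barrier to this shift of O8 onto C5? The calculation gives the step a barrier in electronic energy above the minimum at the reactant end of the path at B3LYP-D3(BJ)/def2-SVP in the gas phase that comes to 11.9 kcal/mol. Beside it stands a barrier in electronic energy above the minimum at the reactant end of the path at ωB97M-V/def2-TZVP//B3LYP-D3(BJ)/def2-SVP in the gas phase that comes to 24.3 kcal/mol.

How far have C5-O8 and C9-S1 changed at the transition state, as a pair? The two forming and breaking bonds have made 45% of their change in bond order at the transition state, on average: by that measure (under 40% early, over 60% late) it is central; where it lies on the way, in per cent of the stretch, is another measure.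

Turning back to C5 and C9, at 49% of the stretch of the path in which the bonds change the electronic energy at B3LYP-D3(BJ)/def2-SVP in the gas phase is 11.9 kcal/mol above the minimum at the reactant end of the path, with C5-O8 at 2.05 Å (bond order 0.37), C9-S1 at 2.44 Å (0.39).

At 49% of that stretch the path is not yet at its end: the energy there lies 22.6 kcal/mol above the minimum at the product end of the path.

The step has a -10.7 kcal/mol reaction energy in electronic energy between the minima at the two ends of the path at B3LYP-D3(BJ)/def2-SVP in the gas phase. The def2-SVP basis is too small for the bonds of oxidised sulfur. On the same geometries the more reliable ωB97M-V/def2-TZVP gives this step a reaction energy of +0.4 kcal/mol. In solution an allylic sulfoxide is as a rule more stable than its sulfenate, so that rearrangement usually runs slightly uphill.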